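`O=C[C@@:8]1(C(F)(F)F)[CH2:4][C:2](=O)[O:7]1`

A: C8 carries an aldehyde group and a trifluoromethyl group. Its other two neighbours are the methylene carbon C4 and the oxygen O7. C2 is a carbonyl carbon, bonded to C4, to O7 and, by a double bond, to a second oxygen. The step as drawn is `O=C[C@@:8]1(C(F)(F)F)[CH2:4][C:2](=O)[O:7]1>>O=C[C:8](C(F)(F)F)=[CH2:4].O=[C:2]=[O:7]`.

B: What does the ring look like?

A: The reactant `O=C[C@@:8]1(C(F)(F)F)[CH2:4][C:2](=O)[O:7]1` holds a four-membered ring. Its members, in order around the ring, are C8, C4, C2 and O7.

B: And which bonds change?

A: C4-C2 breaks and C8-O7 breaks, so the ring opens at two opposite sides. C4-C8 rises to a double bond, and O7-C2 rises to a double bond. The aldehyde group and the trifluoromethyl group stay on C8, and no hydrogen moves. Two molecules come out of one: `[CH2:4]=[C:8](C=O)C(F)(F)F` holds C8 and C4, and `O=[C:2]=[O:7]` holds C2 and O7. The step drawn here, read from left to right, is a loss of carbon dioxide from a beta-lactone ([2+2] cycloreversion to an alkene).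

B: Then three things are open. Where on the path does the transition state lie, how high is it, and do C4-C2 and C8-O7 change together or one after the other?

A: Two conventions for what comes. The level is B3LYP-D3(BJ)/def2-SVP in the gas phase and the energies are given in electronic energy, unless something else is named; a barrier is counted from the minimum at the reactant end of the path. Bond orders are Wiberg bond orders in the IAO basis.

B: Start from the reactant end and take the two ring bonds that break. Where do their atoms stand at a point on the climb?

A: In the calculation, at 24% of the stretch of the path in which the bonds change the electronic energy at B3LYP-D3(BJ)/def2-SVP in the gas phase is 23.5 kcal/mol above the minimum at the reactant end of the path, with C4-C2 at 1.58 Å (bond order 0.88), C8-O7 at 1.86 Å (0.67).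

B: Next, the top of the climb. Where does it stand?

A: The transition state lies at 59% of the stretch of the path in which the bonds change. Judged by how far the bond changes have come, the transition state is late.

B: How high is it?

A: The climb comes out as a barrier of 40.6 kcal/mol in electronic energy above the minimum at the reactant end of the path at B3LYP-D3(BJ)/def2-SVP in the gas phase. Beside it stands a barrier of 47.4 kcal/mol in electronic energy above the minimum at the reactant end of the path at ωB97M-V/def2-TZVP//B3LYP-D3(BJ)/def2-SVP in the gas phase.

B: Now the two ring bonds again. Do they change together, or one after the other?

A: The path runs in one stage. At the transition state, C4-C2 is less advanced than C8-O7. Taken bond by bond, C8-O7 is half changed at 44% of the stretch of the path in which the bonds change, and C4-C2 is half changed at 60% of that stretch.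

B: What do the lengths and bond orders of the two ring bonds look like at the top itself?

A: The optimised path has them there: at 59% of the stretch of the path in which the bonds change the electronic energy at B3LYP-D3(BJ)/def2-SVP in the gas phase is 40.6 kcal/mol above the minimum at the reactant end of the path, with C4-C2 at 1.82 Å (bond order 0.51), C8-O7 at 2.08 Å (0.22). The point at 59% of that stretch is not the path's end: its energy stands 59.9 kcal/mol above the minimum at the product end of the path. The step carries a reaction energy of -19.3 kcal/mol in electronic energy between the minima at the two ends of the path at B3LYP-D3(BJ)/def2-SVP in the gas phase.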